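`C[Si](C)(C)O/[C:8](=[CH:1]/[O:4][C:3](C)=O)[C:6](C)=[O:7]>>C[Si](C)(C)O/[C:8]([CH:1]=[O:4])=[C:6](\C)[O:7][C:3](C)=O`

`C[C:3](=O)[O:4]/[CH:1]=[C:8](/c1ccncc1)[C:6](C)=[O:7]>>C[C:3](=O)[O:7]/[C:6](C)=[C:8](/c1ccncc1)[CH:1]=[O:4]`

Read from left to right, both reactions drawn here are of one class: each is a 1,5-shift of an acyl group between the two oxygens of an enol ester of a 1,3-dicarbonyl compound.

Same in the trimethylsiloxy member and the 4-pyridyl member: each reactant is an enol ester with a chain running from O4 through C1, C8 and C6 to O7. C1 carries one hydrogen and is double-bonded to C8. O4 on C1 holds an acetyl group whose carbonyl carbon is C3. C6 is a ketone carbon, with a methyl group and the carbonyl oxygen O7.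

In both reactions O7-C3 forms and O4-C3 breaks. C3 keeps its methyl group and its own carbonyl oxygen. C1-O4 rises to a double bond and C6-C8 rises to a double bond, while O7-C6 drops to a single bond and C8-C1 drops to a single bond.

The one group that changes stands on C8. The trimethylsiloxy member has a trimethylsiloxy group there, bonded through its oxygen; the 4-pyridyl member has a pyridine ring, bonded through the ring carbon opposite the nitrogen. C8 is the middle atom of the chain: no bond forms or breaks at it as drawn, and it lies two bonds from O4 and two bonds from O7.

Each product is again an enol ester, now with the acetyl group on O7 and an aldehyde at C1, and C8 still bears the group of its member.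

A gap is called only where it is larger than 1.0 kcal/mol; no structure is optimised anew for the other kind of energy: geometries and harmonic frequencies are those of B3LYP-D3(BJ)/def2-SVP; all barriers here come from one level, B3LYP-D3(BJ)/def2-SVP, in the gas phase; the zero of both barriers is the reactant at its lowest located minimum; the free energies are for 298.15 K, each molecule taken as an ideal gas at 1 atm.

For the trimethylsiloxy member the barrier in electronic energy is 18.6 kcal/mol, for the 4-pyridyl member it is 15.6 kcal/mol: the two lie 3.0 kcal/mol apart, and the 4-pyridyl member has the lower barrier.

The trimethylsiloxy member comes to a barrier of 20.1 kcal/mol in free energy, the 4-pyridyl member to one of 16.8 kcal/mol; between the two lies a gap of 3.3 kcal/mol, the 4-pyridyl member being the lower.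

The change from electronic energy to free energy moves the trimethylsiloxy member's barrier by +1.5 kcal/mol and the 4-pyridyl member's by +1.2 kcal/mol; the gap, the 4-pyridyl member's barrier less the trimethylsiloxy member's, goes from -3.0 kcal/mol to -3.3 kcal/mol: a move of 0.3 kcal/mol.

For the 311 pairs counted in this class, which 235 reactions make up, a gap moves by 0.4 kcal/mol in the median where a barrier moves by 0.6 kcal/mol (sizes alone), and by 0.7 kcal/mol or less in eight pairs of ten; counted over the 175 pairs whose gap is called in electronic energy: the same order in free energy in 148, the other order in none, too close to call in 27; the count takes in this pair too.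

For a further pair of this class, the gap in free energy is estimated as the gap in electronic energy, plus or minus 0.7 kcal/mol in eight cases of ten; the barriers themselves move somewhat further: 0.6 kcal/mol in the median against 0.4 kcal/mol, less than twice as far; the 0.7 kcal/mol comes from the spread of the gaps' moves and says nothing of the error of the harmonic treatment.

With 0.3 kcal/mol, the move of this pair's gap lies within the allowance of 0.7 kcal/mol; and the order stands: the lower barrier is the 4-pyridyl member's in electronic energy and in free energy.

How often such an estimate holds was counted on some computed cases of the class; for further cases it may hold less often.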